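How high is the barrier between the open three-atom chain and the closed three-membered ring in this step? The step as drawn is `CC1(C2CCCC2)C[C:5](=[O+:4][O-:2])C1>>CC1(C2CCCC2)C[C:5]2(C1)[O:4][O:2]2`. As drawn, from left to right, this step is a closure of a carbonyl oxide to a dioxirane.

On the left, C5 belongs to a four-membered carbon ring. Its two ring neighbours are methylene carbons, and the ring carbon opposite it bears a methyl group and a cyclopentyl group. Neither substituent stands on a reacting atom. C5 is joined by a double bond to O4, which carries a formal positive charge, and O4 is joined to the terminal O2, which carries a formal negative charge. On the right the same three atoms make up a three-membered ring, C5 is a spiro centre shared with the four-membered ring, and both formal charges are gone. One bond has to form: C5-O2 closes the ring. C5-O4 drops to a single bond. The oxygen-oxygen bond is drawn single on both sides, and no bond is drawn as breaking.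

How close has O2 come to C5 at the saddle point, and how far has the new bond progressed there? The optimised saddle point, with a single imaginary frequency of 458i cm-1, has C5-O2 measuring 2.00 Å at the transition state. Beside it stands C5-O2 measuring 1.38 Å at the product end of the path. Charges are IAO charges and bond orders are Wiberg bond orders in the IAO basis, at B3LYP-D3(BJ)/def2-SVP. The two carbon-oxygen bonds show a C5-O2 bond order of 0.35 at the transition state and a C5-O4 bond order of 1.38. C5-O2 stands at 9% of its change in bond order, and the transition state is early. Along the path the bonds change in one stage.

Does charge move on the two atoms being joined? The ring carbon shows a charge of 0.31 e on C5 at the reactant end of the path and a charge of 0.43 e on C5 at the transition state. The terminal oxygen shows a charge of -0.46 e on O2 at the reactant end of the path and a charge of -0.44 e on O2 at the transition state.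

Now the height of the climb. The setting, unless another is named: enthalpy, ωB97M-V/def2-TZVP//B3LYP-D3(BJ)/def2-SVP, the gas phase, with a barrier measured from the reactant at its lowest located minimum. The calculation gives a barrier of 16.8 kcal/mol at ωB97M-V/def2-TZVP//B3LYP-D3(BJ)/def2-SVP in the gas phase, in enthalpy, above the reactant at its lowest located minimum. Does a continuum medium move this number? Going from the gas phase to the SMD (solvation model based on density) continuum model of acetonitrile at B3LYP-D3(BJ)/def2-SVP, in electronic energy, moves the barrier, counted from the reactant at its lowest located minimum, by 0.7 kcal/mol: the two values count as about the same. For the second solvent, going from the gas phase to the SMD (solvation model based on density) continuum model of toluene at B3LYP-D3(BJ)/def2-SVP, in electronic energy, moves the barrier, counted from the reactant at its lowest located minimum, by 0.5 kcal/mol: the two values count as about the same.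

Where does the step end? The closed ring is reached with a -24.4 kcal/mol reaction energy at ωB97M-V/def2-TZVP//B3LYP-D3(BJ)/def2-SVP in the gas phase, in enthalpy, between the reactant and the product, each at its lowest located minimum.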